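`CCC(C)(C)[c:2]1[n:4][s:3][c:5](=O)[o:8]1`

Let us begin with what the drawing gives us. A tertiary alkyl group sits on C2, and the ring neighbours of C2 are N4 and O8. C5 carries an exocyclic carbonyl oxygen, and its ring neighbours are S3 and O8. The ring as drawn has five atoms. We write the step out in full: `CCC(C)(C)[c:2]1[n:4][s:3][c:5](=O)[o:8]1>>CCC(C)(C)[C:2]#[N+:4][S-:3].O=[C:5]=[O:8]`. As drawn, from left to right, this step is a loss of carbon dioxide from a 1,3,4-oxathiazol-2-one to a nitrile sulfide. On the right of the arrow, C2-O8 and S3-C5 are gone. C2, N4 and S3 stay joined as a chain with a formal positive charge on N4 and a formal negative charge on S3, while C5 leaves with O8 and the carbonyl oxygen.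

What should we make of this before any energy goes on the board? The forecaster reasoned that forming carbon dioxide would be the driving force. It reasoned that the high-energy dipole would pay much of that gain back. The forecaster expected the step to be uphill in electronic energy. It reasoned that two sigma bonds would have to stretch in concert, and that the delocalization of the ring would be lost before the carbon dioxide pi system formed. The forecaster judged that the alkyl group would do little to change the barrier.

Now we fix our convention: energies are given in electronic energy at ωB97M-V/def2-TZVP//B3LYP-D3(BJ)/def2-SVP in the gas phase, unless something else is named, and a barrier is counted from the reactant at its lowest located minimum. For the saddle point we write down a barrier in electronic energy above the reactant at its lowest located minimum at ωB97M-V/def2-TZVP//B3LYP-D3(BJ)/def2-SVP in the gas phase that comes to 37.8 kcal/mol. The blind forecast of 36.0 kcal/mol for the barrier in electronic energy above the reactant at its lowest located minimum at ωB97M-V/def2-TZVP//B3LYP-D3(BJ)/def2-SVP in the gas phase lies 1.8 kcal/mol under the calculated value and counts as a hit.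

Let us walk through the kinds of energy, one at a time. With zero-point energy we have a barrier in electronic energy with zero-point energy above the reactant at its lowest located minimum at ωB97M-V/def2-TZVP//B3LYP-D3(BJ)/def2-SVP in the gas phase that comes to 35.9 kcal/mol. The enthalpy entry on the board is a barrier in enthalpy above the reactant at its lowest located minimum at ωB97M-V/def2-TZVP//B3LYP-D3(BJ)/def2-SVP in the gas phase that comes to 36.4 kcal/mol. Free energy comes next, with a barrier in free energy (harmonic, 1 atm) above the reactant at its lowest located minimum at ωB97M-V/def2-TZVP//B3LYP-D3(BJ)/def2-SVP in the gas phase that comes to 35.0 kcal/mol. Treating the low modes separately, we arrive at a barrier in free energy (low modes after Grimme, 1 atm) above the reactant at its lowest located minimum at ωB97M-V/def2-TZVP//B3LYP-D3(BJ)/def2-SVP in the gas phase that comes to 35.2 kcal/mol.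

The standard state names the pressure or concentration that a free energy refers to, and for a dissolved species that reference is a fixed molar concentration. On that molar footing the harmonic treatment gives a barrier in free energy (harmonic, 1 M) above the reactant at its lowest located minimum at ωB97M-V/def2-TZVP//B3LYP-D3(BJ)/def2-SVP in the gas phase that comes to 35.0 kcal/mol. The low-mode treatment on the same footing gives a barrier in free energy (low modes after Grimme, 1 M) above the reactant at its lowest located minimum at ωB97M-V/def2-TZVP//B3LYP-D3(BJ)/def2-SVP in the gas phase that comes to 35.2 kcal/mol.

Where does the count start? There is a second starting point to consider, the minimum at the reactant end of the path. From that zero we count a barrier in electronic energy above the minimum at the reactant end of the path at ωB97M-V/def2-TZVP//B3LYP-D3(BJ)/def2-SVP in the gas phase that comes to 37.9 kcal/mol.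

Now, where does the step lead? We write a reaction energy of 9.6 kcal/mol in electronic energy between the minima at the two ends of the path at B3LYP-D3(BJ)/def2-SVP in the gas phase. The board then takes a reaction energy of 17.0 kcal/mol in electronic energy between the minima at the two ends of the path at ωB97M-V/def2-TZVP//B3LYP-D3(BJ)/def2-SVP in the gas phase. The calculation also has a reaction energy of 21.8 kcal/mol in electronic energy between the separate, relaxed molecules of the two sides at ωB97M-V/def2-TZVP//B3LYP-D3(BJ)/def2-SVP in the gas phase. The blind forecast of 10.0 kcal/mol for the reaction energy in electronic energy between the separate, relaxed molecules of the two sides at ωB97M-V/def2-TZVP//B3LYP-D3(BJ)/def2-SVP in the gas phase lies 11.8 kcal/mol under the calculated value.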